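Notes to self on this series of ring closures.

Bonds to make in `C=C/[CH:6]=[N+:7](/C)[CH2-:3].c1cncc([C:2]#[CH:5])c1>>C=C[C@@H:6]1[N:7](C)[CH2:3][C:2](c2cccnc2)=[CH:5]1`: C6-C5 and C3-C2. As drawn, nothing has to come apart completely: C6-N7 drops to a single bond and C5-C2 drops to a double bond. The three-atom stretch C6, N7, C3 comes from `C=C/[CH:6]=[N+:7](\[CH2-:3])C`, and the two-atom stretch C2, C5 comes from the alkyne `[CH:5]#[C:2]c1cccnc1`. In that first partner N7 carries a plus charge and C3 a minus charge, with a methyl group on N7 and a vinyl group on C6. The product `C=C[C@H:6]1[CH:5]=[C:2](c2cccnc2)[CH2:3][N:7]1C` has no formal charges left. Its ring runs C6, N7, C3, C2, C5, with C3 now a ring methylene and the double bond between C2 and C5. The methyl and vinyl groups stay where they were.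

All five members share that first partner and these bond changes. C5 carries a hydrogen every time. What varies is the group on C2, and it sits directly on a reacting atom. The size of the ring at the transition state separates nothing: the reacting atoms form a ring of five atoms in every member.

Now the sorting, from the drawings alone. The 3-pyridyl member and the 2-pyridyl member, `[CH:5]#[C:2]c1ccccn1`, attach a carbon of a six-membered pyridine ring to C2. In the 2-pyridyl group the ring nitrogen is the neighbour of that carbon, two bonds from C2. In the 3-pyridyl group one further ring carbon lies in between, which puts the nitrogen three bonds from C2. The other three members attach a saturated carbon to C2. In the methoxymethyl member, `[CH:5]#[C:2]COC`, and the hydroxymethyl member, `[CH:5]#[C:2]CO`, that carbon is a methylene bearing an oxygen, again two bonds from C2. One oxygen carries a methyl group, the other a hydrogen. In the ethyl member, `C#CCC`, the methylene bears a methyl group and there is no heteroatom in the group at all.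

So there are two ways to group them: by the kind of carbon on C2, or by where a heteroatom stands. Open questions. How high is each barrier? How do the two new bonds stand at the saddle point, and how evenly do they change? And which other quantity goes along with the barrier from member to member?

A note on the numbers: energies are given in electronic energy at ωB97M-V/def2-TZVP//B3LYP-D3(BJ)/def2-SVP in the gas phase, unless something else is named, and a barrier is counted from the separated molecules.

Start with the 3-pyridyl alkyne and the methoxymethyl alkyne: the barrier in electronic energy above the separated molecules at ωB97M-V/def2-TZVP//B3LYP-D3(BJ)/def2-SVP in the gas phase for the 3-pyridyl member, 0.8 kcal/mol, and that for the methoxymethyl member, -0.2 kcal/mol, are about the same. The next pair is the hydroxymethyl and ethyl alkynes: the barrier in electronic energy above the separated molecules at ωB97M-V/def2-TZVP//B3LYP-D3(BJ)/def2-SVP in the gas phase for the ethyl member, 2.8 kcal/mol, is higher than that for the hydroxymethyl member, -0.3 kcal/mol. The 2-pyridyl alkyne comes with a barrier for the 2-pyridyl member of -1.1 kcal/mol in electronic energy above the separated molecules at ωB97M-V/def2-TZVP//B3LYP-D3(BJ)/def2-SVP in the gas phase. Across all five, the calculation has a range of 3.9 kcal/mol between the lowest and the highest value of the barrier in electronic energy above the separated molecules at ωB97M-V/def2-TZVP//B3LYP-D3(BJ)/def2-SVP in the gas phase in the series.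

On to the saddle point itself, and a definition to keep in mind: by bond order is meant the Wiberg bond order in the IAO basis, at B3LYP-D3(BJ)/def2-SVP. The transition state is early in all five members. How far have the forming bonds come? On average the two forming bonds stand at 20% of their change in bond order at the transition state of the hydroxymethyl member, and on average the two forming bonds stand at 22% of their change in bond order at the transition state of the ethyl member.

Next, the distances. Taking C6-C5 across the series, in rising order of the length of C6-C5 at the transition state: the 2-pyridyl member, 2.34 Å, and the 3-pyridyl member, 2.36 Å, about the same; the methoxymethyl member, 2.49 Å, and the ethyl member, 2.51 Å, and the hydroxymethyl member, 2.51 Å, about the same. For the other new bond, the optimised structures of the two pyridyl members have C3-C2 at 2.48 Å at the transition state of the 2-pyridyl member and C3-C2 at 2.48 Å at the transition state of the 3-pyridyl member. The three members with a saturated carbon on C2 have C3-C2 at 2.39 Å at the transition state of the methoxymethyl member, C3-C2 at 2.38 Å at the transition state of the hydroxymethyl member and C3-C2 at 2.35 Å at the transition state of the ethyl member.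

Do the two new bonds stand level in bond order? C3-C2 and C6-C5 are about equally far along at the transition state of the methoxymethyl member, and C3-C2 and C6-C5 are about equally far along at the transition state of the hydroxymethyl member.

How evenly do they change, member by member? The two pyridyl members come with a synchronicity of 0.86 at the transition state of the 2-pyridyl member and a synchronicity of 0.89 at the transition state of the 3-pyridyl member. The remaining three come with a synchronicity of 0.92 at the transition state of the methoxymethyl member, a synchronicity of 0.91 at the transition state of the hydroxymethyl member and a synchronicity of 0.88 at the transition state of the ethyl member.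

One quantity left: the whole step, from the separate molecules to the finished ring. For the 3-pyridyl alkyne the calculation arrives at a reaction energy of -82.7 kcal/mol in electronic energy between the separate, relaxed molecules of the two sides at ωB97M-V/def2-TZVP//B3LYP-D3(BJ)/def2-SVP in the gas phase for the 3-pyridyl member. The methoxymethyl alkyne comes with a reaction energy of -83.3 kcal/mol in electronic energy between the separate, relaxed molecules of the two sides at ωB97M-V/def2-TZVP//B3LYP-D3(BJ)/def2-SVP in the gas phase for the methoxymethyl member. The hydroxymethyl alkyne brings a reaction energy of -83.8 kcal/mol in electronic energy between the separate, relaxed molecules of the two sides at ωB97M-V/def2-TZVP//B3LYP-D3(BJ)/def2-SVP in the gas phase for the hydroxymethyl member. The ethyl alkyne has a reaction energy of -81.7 kcal/mol in electronic energy between the separate, relaxed molecules of the two sides at ωB97M-V/def2-TZVP//B3LYP-D3(BJ)/def2-SVP in the gas phase for the ethyl member. The 2-pyridyl alkyne forms its ring with a reaction energy of -85.7 kcal/mol in electronic energy between the separate, relaxed molecules of the two sides at ωB97M-V/def2-TZVP//B3LYP-D3(BJ)/def2-SVP in the gas phase for the 2-pyridyl member.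

Does the reaction energy go along with the barrier here?

Among the five members, in every pair that differs in both, the lower barrier in electronic energy above the separated molecules at ωB97M-V/def2-TZVP//B3LYP-D3(BJ)/def2-SVP in the gas phase goes with the lower reaction energy between the separate, relaxed molecules of the two sides; in one further pair the barrier differs though the reaction energy does not.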